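Exam question: what barrier does the step `C[CH:3](C)/[N:5]=[N:9]\[C:7](=O)O>>C[C:3](C)=[N+:5]=[N-:9].O=[CH:7]O` have at each level of theory applied to its saddle point?

Start with the groups on the reacting atoms. In the reactant, C3 carries two methyl groups and H3, and it is bonded to N5. N5 is double-bonded to N9, and N9 carries C7, the carbon of a carboxyl group with a carbonyl oxygen and a hydroxyl group. On the product side, C3 still has its two methyl groups and is joined to a chain of two nitrogens, with a positive formal charge on N5 and a negative one on N9. C7 keeps both its oxygens and now bears the former H3. Reading across the arrow, C7-H3 forms, while C7-N9 and C3-H3 break. C3-N5 rises to a double bond.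

The saddle point and the minima on both sides were optimised at B3LYP-D3(BJ)/def2-SVP. The other two levels, B3LYP/def2-SVP and M06-2X/def2-TZVP, are single points on those geometries. How high is the barrier at the geometry's own level? What does each single point give? How far does each one stand from the geometry's own level?

What follows is electronic energy at B3LYP-D3(BJ)/def2-SVP in the gas phase wherever nothing else is named, with each barrier counted from the minimum at the reactant end of the path. The calculation finds a 40.7 kcal/mol barrier in electronic energy above the minimum at the reactant end of the path at B3LYP-D3(BJ)/def2-SVP in the gas phase. The first single point shows a 40.7 kcal/mol barrier in electronic energy above the minimum at the reactant end of the path at B3LYP/def2-SVP//B3LYP-D3(BJ)/def2-SVP in the gas phase. The second single point shows a 46.9 kcal/mol barrier in electronic energy above the minimum at the reactant end of the path at M06-2X/def2-TZVP//B3LYP-D3(BJ)/def2-SVP in the gas phase.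

Now the reaction energies, in the same order of levels. The optimised structures come with a 1.3 kcal/mol reaction energy in electronic energy between the minima at the two ends of the path at B3LYP-D3(BJ)/def2-SVP in the gas phase. The first single point has a -0.1 kcal/mol reaction energy in electronic energy between the minima at the two ends of the path at B3LYP/def2-SVP//B3LYP-D3(BJ)/def2-SVP in the gas phase. The second has a 5.8 kcal/mol reaction energy in electronic energy between the minima at the two ends of the path at M06-2X/def2-TZVP//B3LYP-D3(BJ)/def2-SVP in the gas phase.

What remains is the difference between each single point and the geometry's own level, taken for the barrier. For the first single point, set against B3LYP-D3(BJ)/def2-SVP, B3LYP/def2-SVP//B3LYP-D3(BJ)/def2-SVP moves the barrier, counted from the minimum at the reactant end of the path, by 0.0 kcal/mol, which counts as about the same, both in electronic energy in the gas phase. For the second, set against B3LYP-D3(BJ)/def2-SVP, M06-2X/def2-TZVP//B3LYP-D3(BJ)/def2-SVP raises the barrier, counted from the minimum at the reactant end of the path, by 6.1 kcal/mol, both in electronic energy in the gas phase.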